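What exactly sits on the reacting atoms? In `Cc1ccc[n:8]c1` N8 is a ring nitrogen with two ring carbons as neighbours and nothing else on it, and the ring's methyl group stands on a carbon with one ring atom between it and N8. In `[CH3:1][Br:9]` C1 carries three hydrogens and Br9. The step as drawn is `Cc1ccc[n:8]c1.[CH3:1][Br:9]>>Cc1ccc[n+:8]([CH3:1])c1.[Br-:9]`. So N8-C1 forms, C1-Br9 breaks, N8 ends with a formal positive charge and Br9 leaves as bromide. The step drawn here, read from left to right, is a Menshutkin-type alkylation of an azine at nitrogen by an alkyl halide.

From these structures one would expect N8 to attack C1 from the side opposite Br9. The forecaster reasoned that the bare methyl carbon would leave that side open. It reasoned that the medium would stabilise the developing ion pair and lower the barrier. It guessed one figure for that barrier from the structures alone. The forecaster expected a single transition state, with the path running in one stage. The forecaster expected the two bonds to change together, with neither clearly ahead. The forecaster reasoned that the reaction would release only a little energy, and that this would put the transition state at the centre of the path.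

Now to the calculation, claim by claim. The level is B3LYP-D3(BJ)/ma-def2-SVP (with p functions on hydrogen) in a conductor-like polarizable continuum model of acetonitrile and the energies are given in electronic energy, unless something else is named; a barrier is counted from the complex of the two partners; the geometries were optimised in that medium too. By bond order is meant the Wiberg bond order in the IAO basis, by charge the IAO charge.

Where do N8, C1 and Br9 stand near the start of the stretch? 5% into the stretch of the path in which the bonds change, the electronic energy at B3LYP-D3(BJ)/ma-def2-SVP (with p functions on hydrogen) in a conductor-like polarizable continuum model of acetonitrile stands at 4.0 kcal/mol above the complex of the two partners; N8-C1 is 2.55 Å long (bond order 0.06), C1-Br9 is 2.01 Å long (0.92). Does the path break into stages? The blind forecast that the path would run in one stage holds: the path runs in one stage. And where does the transition state at C1 lie? The transition state lies at 42% of the stretch of the path in which the bonds change. Is that the centre of the path? The blind forecast that the transition state would be central does not hold: judged by how far the bond changes have come at the transition state, 37% on average (under 40% early, over 60% late), the transition state is early; the per cent of the stretch says where it lies on the way, which is another measure.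

How high does the climb at C1 go? The calculation gives a barrier in electronic energy above the complex of the two partners at ωB97M-V/def2-TZVP//B3LYP-D3(BJ)/ma-def2-SVP (with p functions on hydrogen) in a conductor-like polarizable continuum model of acetonitrile that comes to 15.8 kcal/mol. Beside it stands a barrier in electronic energy above the complex of the two partners at B3LYP-D3(BJ)/ma-def2-SVP (with p functions on hydrogen) in a conductor-like polarizable continuum model of acetonitrile that comes to 10.7 kcal/mol. The blind forecast of 23.0 kcal/mol for the barrier in electronic energy above the complex of the two partners at B3LYP-D3(BJ)/ma-def2-SVP (with p functions on hydrogen) in a conductor-like polarizable continuum model of acetonitrile lies 12.3 kcal/mol over the calculated value.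

Do N8-C1 and C1-Br9 change as one? The blind forecast that the two bonds would change together along the path is one that the numbers lean against: they put C1-Br9 ahead of N8-C1, though not by enough on every measure for a firm call. Where does each of the two reach the midpoint of its change? N8-C1 reaches half of its change at 56% of the stretch of the path in which the bonds change, and C1-Br9 reaches half of its change at 47% of that stretch.

And past the transition state, what do N8-C1 and C1-Br9 look like? 77% into the stretch of the path in which the bonds change, the electronic energy at B3LYP-D3(BJ)/ma-def2-SVP (with p functions on hydrogen) in a conductor-like polarizable continuum model of acetonitrile stands at 2.7 kcal/mol below the complex of the two partners; N8-C1 is 1.80 Å long (bond order 0.73), C1-Br9 is 2.71 Å long (0.15). The point at 77% of that stretch is not the path's end: its energy stands 22.9 kcal/mol above the minimum at the product end of the path. The calculation finds a -25.6 kcal/mol reaction energy in electronic energy between the minima at the two ends of the path at B3LYP-D3(BJ)/ma-def2-SVP (with p functions on hydrogen) in a conductor-like polarizable continuum model of acetonitrile. At this level and between these minima, the reaction releases more energy than the forecaster expected.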